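Let us start with what the board shows before anybody computes anything. In `Cl[C:5]#[N+:3][N-:9]c1ccccc1` a chlorine sits on C5 and a phenyl ring sits on N9, with N3 between them, and the formal charges stand on N3 and N9. In `O=C[CH:6]=[CH2:4]` the aldehyde group sits on C6, while C4 is an unsubstituted methylene end.

Each partner offers two reacting ends, and we can pair them in two ways. We write both on the board. On the substituted carbon at nitrogen path, C5-C4 forms and N9-C6 forms, and the aldehyde group stays on C6, now a ring carbon joined to N9: `O=C[C@H:6]1[CH2:4][C:5](Cl)=[N:3][N:9]1c1ccccc1`. On the substituted carbon at carbon path, C5-C6 forms and N9-C4 forms, and C6 is now a ring carbon joined to C5, the carbon that keeps the chlorine: `O=C[C@H]1CN(c2ccccc2)N=C1Cl`. Each drawn product is a five-membered ring. The fork is a question of pairing alone.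

What would one say from the structures, with no energy in hand? The forecaster reasoned that the aldehyde group would pull electron density out of the double bond. It expected C4 to be the more reactive end of the alkene. The forecaster thought that the dipole would act as the electron donor toward such a partner. It reasoned that the donor character would sit mainly on the carbon end C5. The forecaster expected that C5 would pair with C4 and N9 with C6. The forecaster judged that the other pairing would join the two less matched ends. The forecaster expected that the substituted carbon at nitrogen path would have the lower barrier. It guessed a figure for the gap between the two barriers.

Unless something else is named, an energy here is an electronic energy at ωB97M-V/def2-TZVP on geometries from B3LYP-D3(BJ)/def2-SVP in the gas phase, and a barrier is counted from the separated molecules. On the two barriers themselves, the blind forecast that the substituted carbon at nitrogen path would have the lower barrier holds: the barrier in electronic energy above the separated molecules at ωB97M-V/def2-TZVP//B3LYP-D3(BJ)/def2-SVP in the gas phase on the substituted carbon at nitrogen path, -1.2 kcal/mol, is lower than that on the substituted carbon at carbon path, 0.7 kcal/mol. The blind forecast of 2.5 kcal/mol for the gap by which the substituted carbon at nitrogen path would lie below the other, both barriers taken in electronic energy above the separated molecules at ωB97M-V/def2-TZVP//B3LYP-D3(BJ)/def2-SVP in the gas phase, came out 0.6 kcal/mol too large, which counts as a hit.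

Now we go to the saddle points, one path at a time, and in both of them the aldehyde carbonyl group is s-trans to the reacting double bond in the calculation. We will want bond orders there, and bond orders are Wiberg bond orders in the IAO basis, at B3LYP-D3(BJ)/def2-SVP. How far have the new bonds come? We begin with the pairing of C5 and C4, where the optimised structure has C5-C4 at 2.41 Å and N9-C6 at 2.61 Å at the transition state of the substituted carbon at nitrogen path. On average the two forming bonds stand at 13% of their change in bond order.

We turn to the other pairing and write its two distances beside the first two. The calculation has C5-C6 at 2.42 Å and N9-C4 at 2.41 Å at the transition state of the substituted carbon at carbon path. On average the two forming bonds stand at 18% of their change in bond order.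

With both saddle points on the board, we can set the barriers against each other, and the barrier in electronic energy above the separated molecules at ωB97M-V/def2-TZVP//B3LYP-D3(BJ)/def2-SVP in the gas phase of the substituted carbon at nitrogen path lies 1.9 kcal/mol below that of the substituted carbon at carbon path. The substituted carbon at nitrogen path is favoured over the substituted carbon at carbon path, of the paths computed.

What sets the two saddle points apart? We take one question at a time. The balance between the two forming bonds comes next, and the synchronicity at the transition state of the substituted carbon at nitrogen path, 0.69, is smaller than that at the transition state of the substituted carbon at carbon path, 0.93. Looking at the second path by itself, at the transition state of the substituted carbon at carbon path, N9-C4 and C5-C6 are about equally far along. As for the place on the reaction path, the transition state is early in both paths.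

We still have the two products to look at, and the reaction energy in electronic energy between the separate, relaxed molecules of the two sides at ωB97M-V/def2-TZVP//B3LYP-D3(BJ)/def2-SVP in the gas phase on the substituted carbon at carbon path, -72.1 kcal/mol, and that on the substituted carbon at nitrogen path, -73.0 kcal/mol, are about the same. Back at the level of the geometries, the barrier in electronic energy above the separated molecules at B3LYP-D3(BJ)/def2-SVP in the gas phase on the substituted carbon at nitrogen path, -5.9 kcal/mol, is lower than that on the substituted carbon at carbon path, -2.9 kcal/mol.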